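`CC(C)(C)[C@H]1C[C@H:9]2[N:8]=[N:1][C@@H:2]1[CH:5]=[N:6]2>>CC(C)(C)[C@H]1C[CH:9]=[N:6][CH:5]=[CH:2]1.[N:1]#[N:8]`

`COC(=O)[C@@H]1C[C@@H:9]2[N:8]=[N:1][C@H:2]1[CH:5]=[N:6]2>>COC(=O)[C@@H]1C[CH:9]=[N:6][CH:5]=[CH:2]1.[N:1]#[N:8]`

Read from left to right, both reactions drawn here are of one class: each is a retro-Diels-Alder loss of dinitrogen from the bridged adduct of an azine and an alkene or allene.

The single change between the two structures is one group: the tert-butyl member carries a tert-butyl group at the ring position where the methoxycarbonyl member carries a methoxycarbonyl group. Each reactant is a bridged bicyclic molecule with C2 and C9 as its bridgeheads. Three bridges of two atoms join these carbons: N1 and N8, doubly bonded to each other; C5 and N6, also doubly bonded to each other; and a saturated pair of carbons, one a methylene, the other bearing the changed group. The carbon with the group is unlabelled and is bonded directly to C2, an atom that loses a bond; the methylene stands between it and C9. In both members, two bonds break, C2-N1 and N8-C9, and no bond appears between atoms that were unbonded. N1 and N8 leave as dinitrogen, joined by a triple bond. C2-C5 rises to a double bond, C9-N6 rises to a double bond, and N6-C5 drops to a single bond. The second product is a single six-membered ring of C2, C5, N6, C9, the methylene and the carbon that still bears the group.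

Electronic energy and the level B3LYP-D3(BJ)/def2-SVP apply to every barrier here; the two barriers have the same kind of zero: the reactant at its lowest located minimum; at 1.0 kcal/mol or less a gap counts as too close to call; each structure is the one optimised in the gas phase, with the solvent model added by a single-point calculation.

In the gas phase the barrier is 9.3 kcal/mol for the tert-butyl member and 7.4 kcal/mol for the methoxycarbonyl member, a gap of 1.9 kcal/mol with the methoxycarbonyl member as the lower.

In a conductor-like polarizable continuum model of acetonitrile the calculation gives 11.2 kcal/mol for the tert-butyl member and 9.2 kcal/mol for the methoxycarbonyl member: the methoxycarbonyl member has the lower barrier, by 2.0 kcal/mol.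

Going from the gas phase to the conductor-like model of acetonitrile, the barrier of the tert-butyl member moves by +1.9 kcal/mol, that of the methoxycarbonyl member by +1.8 kcal/mol; taken as the methoxycarbonyl member's barrier less the tert-butyl member's, the gap is -1.9 kcal/mol in the gas phase and -2.0 kcal/mol in the conductor-like model of acetonitrile, a move of 0.1 kcal/mol.

Across 416 counted pairs of 385 reactions in this class, a barrier's move has a median size of 1.7 kcal/mol, a gap's move one of 0.1 kcal/mol, and eight of ten gaps move by no more than 0.3 kcal/mol; the order that is called in the gas phase, in 71 pairs, stands in the conductor-like model of acetonitrile in 44, is turned round in none and is too close to call in 27; this pair is among those counted.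

As for a further pair of this class, the gap in the conductor-like model of acetonitrile is estimated as the gap in the gas phase, plus or minus 0.3 kcal/mol in eight cases of ten; against a gap's 0.1 kcal/mol, a barrier's own median move is 1.7 kcal/mol: twice as much or more; none of these numbers says how accurate the continuum model is.

The gap of this pair moves by 0.1 kcal/mol, which lies within the 0.3 kcal/mol that covers eight cases of ten; the order of the two holds, with the methoxycarbonyl member the lower in the gas phase as in the conductor-like model of acetonitrile.

How often such an estimate holds was counted on some computed cases of the class; for further cases it may hold less often.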